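One group changes, and only one. The alkene `COC(=O)C[C:5](C)=[CH2:4]` carries a (methoxycarbonyl)methyl group on C5, and the alkene `CCC[C:5](C)=[CH2:4]` carries a propyl group in that place. Nothing else differs: C5 keeps its methyl group, C4 stays a methylene end, and both reactions share the dipole `CC[N+:9](=[CH2:2])[O-:8]`.

Drawn out, one reaction is `CC[N+:9](=[CH2:2])[O-:8].COC(=O)C[C:5](C)=[CH2:4]>>CC[N:9]1[CH2:2][CH2:4][C@@:5](C)(CC(=O)OC)[O:8]1`, and the other is `CC[N+:9](=[CH2:2])[O-:8].CCC[C:5](C)=[CH2:4]>>CCC[C@@:5]1(C)[O:8][N:9](CC)[CH2:2][CH2:4]1`.

I read the bonds. C2-C4 forms. O8-C5 forms. The new ring holds N9, C2, C4, C5 and O8, five atoms. The varied group stands directly on C5, an atom that gains a bond. C4 is next to that atom.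

I have my questions now. Does the swap touch the barrier, and in which direction? Does the bond at C5 respond? Does the bond at C4 respond? Where does each reaction end?

Energies need a convention. The setting, unless another is named: electronic energy, ωB97M-V/def2-TZVP//B3LYP-D3(BJ)/def2-SVP, the gas phase, with a barrier measured from the separated molecules. Each member's transition state is the endo one; the exo paths are not compared here.

I take the barrier next. Going from the (methoxycarbonyl)methyl member to the propyl member raises the barrier in electronic energy above the separated molecules at ωB97M-V/def2-TZVP//B3LYP-D3(BJ)/def2-SVP in the gas phase by 2.4 kcal/mol, from 11.1 kcal/mol to 13.5 kcal/mol.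

Now I look at each member's transition state. I fix my terms for bonds and charges. By bond order is meant the Wiberg bond order in the IAO basis, by charge the IAO charge, at B3LYP-D3(BJ)/def2-SVP. As for the position on the path, the transition state is early in both members.

I begin at C5, the atom with the changed group. How far has O8-C5 come in each member? Then I move to the other end. How far has C2-C4 come? And what charge sits on C2, O8, C4 and C5? Side by side, the two members are about the same in the share of its change in bond order that C2-C4 has made, the share of its change in bond order that O8-C5 has made, the charge on C2, the charge on O8, the charge on C4 and the charge on C5, all at the transition state.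

That leaves the end of the step, the closed ring in each member. The reaction energy in electronic energy between the separate, relaxed molecules of the two sides at ωB97M-V/def2-TZVP//B3LYP-D3(BJ)/def2-SVP in the gas phase for the (methoxycarbonyl)methyl member, -40.0 kcal/mol, is lower than that for the propyl member, -35.9 kcal/mol.

My final look goes to the barrier at the level used for the geometries. The barrier in electronic energy above the separated molecules at B3LYP-D3(BJ)/def2-SVP in the gas phase for the (methoxycarbonyl)methyl member, 4.9 kcal/mol, is lower than that for the propyl member, 8.3 kcal/mol.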